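Bonds to make and break in `COc1cccc(/[CH:8]=[CH:1]/[CH2:5][N:6]=[N+:7]=[N-:4])c1>>COc1cccc([C@H:8]([CH:1]=[CH2:5])[N:4]=[N+:7]=[N-:6])c1`: N4-C8 forms, N6-C5 breaks. I read the chain off the drawing. N6 sits on C5 at the start, N7 stands in the middle, and N4 is the free end. In the product N4 sits on C8, N7 is still in the middle, and N6 is the free end. The three nitrogens have moved from one end of a three-carbon unit to the other. C1 stands between C8 and C5. C1-C8 drops to a single bond. C5-C1 rises to a double bond. No atom enters or leaves, and reactant and product are isomers.

That was the 3-methoxyphenyl member. Its partner is the tert-butyl member, `CC(C)(C)/[CH:8]=[CH:1]/[CH2:5][N:6]=[N+:7]=[N-:4]>>CC(C)(C)[C@@H:8]([CH:1]=[CH2:5])[N:4]=[N+:7]=[N-:6]`. The nitrogens and the three carbons are the same in both. One group differs: the group on C8. In one member C8 is bonded to a carbon of a six-membered ring that carries a methoxy group. In the other, C8 is bonded to a carbon with three methyl groups. C8 gains a bond in this step, and the varied group sits directly on that atom.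

I have three questions. What does this swap do to the barrier? Does it touch the bond forming at C8, or the bond breaking at C5? Where does each step end?

I take the energy now. Unless something else is named, an energy here is an electronic energy at ωB97M-V/def2-TZVP on geometries from B3LYP-D3(BJ)/def2-SVP in the gas phase, and a barrier is counted from the reactant at its lowest located minimum. In the calculation, from the tert-butyl member to the 3-methoxyphenyl member the barrier in electronic energy above the reactant at its lowest located minimum at ωB97M-V/def2-TZVP//B3LYP-D3(BJ)/def2-SVP in the gas phase goes up by 1.7 kcal/mol, from 26.3 kcal/mol to 28.0 kcal/mol.

Next I look at the two transition states. By bond order is meant the Wiberg bond order in the IAO basis, by charge the IAO charge, at B3LYP-D3(BJ)/def2-SVP. The group stands on C8. The bond to ask about is N4-C8. In the optimised structures, the two members are about the same in the N4-C8 distance, the charge on N4, the charge on N6, the charge on C5 and the charge on C8, all at the transition state.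

I move to the other end of the unit, to N6-C5. Side by side, N6-C5 at the transition state of the 3-methoxyphenyl member, 2.27 Å, is longer than that bond at the transition state of the tert-butyl member, 2.13 Å.

Now I set the two bonds against each other inside each member, starting with the tert-butyl structure. N4-C8 at the transition state of the tert-butyl member, 2.14 Å, and N6-C5, 2.13 Å, are about the same. N6-C5 at the transition state of the 3-methoxyphenyl member, 2.27 Å, is longer than N4-C8, 2.15 Å.

How far has each bond come? N6-C5 is further along than N4-C8 at the transition state of the tert-butyl member. Likewise, at the transition state of the 3-methoxyphenyl member, N6-C5 is further along than N4-C8. And where on the path does the saddle point stand? Here, the transition state is central in both members.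

I turn to the end of the step. Each product has C5-C1 as its double bond and N4 on C8, and C8 now carries four different groups. For these two ends, the reaction energy in electronic energy between the separate, relaxed molecules of the two sides at ωB97M-V/def2-TZVP//B3LYP-D3(BJ)/def2-SVP in the gas phase for the 3-methoxyphenyl member, 1.8 kcal/mol, is higher than that for the tert-butyl member, -0.3 kcal/mol.

And the barrier beside the N6-C5 distance at the transition state?

In this pair the lower barrier in electronic energy above the reactant at its lowest located minimum at ωB97M-V/def2-TZVP//B3LYP-D3(BJ)/def2-SVP in the gas phase goes with the shorter N6-C5 distance at the transition state.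

I close on the barriers again. The barrier in electronic energy above the reactant at its lowest located minimum at B3LYP-D3(BJ)/def2-SVP in the gas phase for the 3-methoxyphenyl member, 25.1 kcal/mol, is higher than that for the tert-butyl member, 23.5 kcal/mol.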